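`Fc1c(F)c(F)c([C:9]#[C:1][CH2:5][O:3][S:6]c2ccccc2)c(F)c1F`

Two things stay fixed across this pair: the chain that reacts and the phenyl ring on sulfur. In each molecule that ring sits on S6, S6 on O3, O3 on the methylene carbon C5, and C5 on C1, one end of the triple bond C9-C1. The pentafluorophenyl member is drawn as `Fc1c(F)c(F)c([C:9]#[C:1][CH2:5][O:3][S:6]c2ccccc2)c(F)c1F>>Fc1c(F)c(F)c([C:9](=[C:1]=[CH2:5])[S@@:6](c2ccccc2)=[O:3])c(F)c1F`, and the isopropyl member as `CC(C)[C:9]#[C:1][CH2:5][O:3][S:6]c1ccccc1>>CC(C)[C:9](=[C:1]=[CH2:5])[S@:6](c1ccccc1)=[O:3]`. Read from left to right, both drawings say the same thing: C9-S6 forms, C5-O3 breaks, C9-C1 drops to a double bond, and C1-C5 and O3-S6 each rise to a double bond, all in the same step. In each transition state the reacting atoms form a ring of five atoms.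

A sceptic wants the changed part pinned down before any number comes in. The one difference is the group on C9: pentafluorophenyl in one molecule, isopropyl in the other. That places the change directly on a reacting atom, C9, which gains the new bond to S6. Several things have to be known. Do the two barriers differ at all, and by how much? Do the transition states differ, and at which atoms? Where does each step end?

The barrier comes first, and it needs a convention. Unless something else is named, an energy here is an electronic energy at ωB97M-V/def2-TZVP on geometries from B3LYP-D3(BJ)/def2-SVP in the gas phase and a barrier is counted from the minimum at the reactant end of the path. Set against each other on that footing, the two molecules give this answer: going from the pentafluorophenyl member to the isopropyl member lowers the barrier in electronic energy above the minimum at the reactant end of the path at ωB97M-V/def2-TZVP//B3LYP-D3(BJ)/def2-SVP in the gas phase by 2.1 kcal/mol, from 26.2 kcal/mol to 24.1 kcal/mol.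

A gap in barriers says nothing by itself about the saddle points, and those have to be inspected directly. By bond order is meant the Wiberg bond order in the IAO basis, by charge the IAO charge, at B3LYP-D3(BJ)/def2-SVP. Where does each saddle point stand on its path? The transition state is central in both members. The bond to ask about next is C9-S6, at the atom that carries the group, and then C5-O3, at the other end of the ring. Has each come as far in one member as in the other, and do the charges on C5, O3 and S6 differ? The two members are about the same in the share of its change in bond order that C9-S6 has made, the share of its change in bond order that C5-O3 has made, the charge on C5, the charge on O3 and the charge on S6, all at the transition state.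

The atom carrying the group is still open: what charge sits on C9? The charge on C9 at the transition state of the isopropyl member, -0.05 e, is more positive than that at the transition state of the pentafluorophenyl member, -0.08 e.

Then the far end of the path has to be checked. How do the two products stand against their reactants? The reaction energy in electronic energy between the minima at the two ends of the path at ωB97M-V/def2-TZVP//B3LYP-D3(BJ)/def2-SVP in the gas phase for the isopropyl member, 1.2 kcal/mol, is lower than that for the pentafluorophenyl member, 2.4 kcal/mol.

One check remains: how far does the gap hang on the method used for the energies? The pentafluorophenyl member has a barrier for the pentafluorophenyl member of 24.3 kcal/mol in electronic energy above the minimum at the reactant end of the path at B3LYP-D3(BJ)/def2-SVP in the gas phase. The isopropyl member has a barrier for the isopropyl member of 22.4 kcal/mol in electronic energy above the minimum at the reactant end of the path at B3LYP-D3(BJ)/def2-SVP in the gas phase. By experiment this kind of rearrangement runs downhill, even where a calculation makes it uphill: in solution, propargylic sulfenates as a rule turn wholly into the allenyl sulfoxides.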